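For the step `CC[C:6]1=[C:1](C#N)[C@@H:8]2O[C@H:9]1[CH:5]=[CH:3]2>>CC[C:6]#[C:1]C#N.o1[cH:8][cH:3][cH:5][cH:9]1`, the question is how high the barrier is, how long the two breaking bonds are at the transition state and where that transition state lies between reactant and products.

The forecaster pictured a furan ring capped by an alkyne and held on by C8-C1 and C9-C6. The step drawn here, read from left to right, is a retro-Diels-Alder loss of an alkyne from a 7-oxanorbornadiene to a furan. In the reactant the oxygen atom bridges C8 and C9, C1 carries the cyano group, C6 carries the ethyl group, and C3 and C5 are joined by a double bond. In the drawn products C8-C1 and C9-C6 are gone, C6-C1 is a triple bond, and C8, C3, C5, C9 and the oxygen make up the furan ring.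

The forecaster reasoned that the regained furan ring and the released bicyclic framework would roughly balance the two single bonds lost for two extra pi bonds, so the transition state should be central. It reasoned that the oxygen bridge would weaken the framework and that the cyano group would help the developing alkyne, and it guessed a barrier from those two points. The forecaster argued that the cyano group on C1 would make the step asynchronous. It inferred that the bond at the cyano-bearing carbon would lag in the forward cycloaddition, so C8-C1 should be further along in breaking in the reverse direction. It expected C8-C1 to be the longer of the two breaking bonds at the transition state and C9-C6 to be the shorter.

The answer starts with the breaking bonds. The calculation finds a C8-C1 distance of 1.57 Å at the reactant end of the path and a C8-C1 distance of 2.33 Å at the transition state. The forecast of 2.30 Å for C8-C1 was 0.03 Å too short, which counts as a hit. Along the same path the other bond has a C9-C6 distance of 1.56 Å at the reactant end of the path and a C9-C6 distance of 1.99 Å at the transition state. The forecast of 2.15 Å for C9-C6 was 0.16 Å too long. C8-C1 at the transition state, 2.33 Å, is longer than C9-C6, 1.99 Å.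

The transition state carries a single imaginary frequency of 458i cm-1. C8-C1 makes up 35% of the stretching of the two breaking bonds in the imaginary mode, and C9-C6 makes up 65% of the stretching of the two breaking bonds in the imaginary mode.

For the changes in bonding, bond orders are Wiberg bond orders in the IAO basis and charges are IAO charges, at B3LYP-D3(BJ)/def2-SVP. The two breaking bonds show a bond order of 0.29 for C8-C1 at the transition state and a bond order of 0.47 for C9-C6. Around the ring that becomes the furan, the computed structure has a bond order of 1.34 for C8-C3, a bond order of 1.26 for C5-C9 and a bond order of 1.54 for C3-C5. Between the two carbons of the departing alkyne stands a bond order of 2.20 for C6-C1. The carbon C1 carries -0.09 e on C1 at the reactant end of the path and -0.14 e on C1 at the transition state. Its partner C6 carries 0.06 e on C6 at the reactant end of the path and 0.01 e on C6 at the transition state.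

How far has the step come at this point? C8-C1 has covered 69% of the way to its product bond order, and C9-C6 has covered 50% of the way to its product bond order. The two breaking bonds have made 60% of their change in bond order on average, with a synchronicity of 0.85 at the transition state. At the transition state, C8-C1 is further along than C9-C6. Along the path the bonds change in one stage. The blind forecast that the transition state would be central holds: this is a central transition state.

What remains is the height of the climb. Energies are given in electronic energy at ωB97M-V/def2-TZVP//B3LYP-D3(BJ)/def2-SVP in the gas phase, unless something else is named, and a barrier is counted from the reactant at its lowest located minimum. The calculation puts the step at a 39.5 kcal/mol barrier in electronic energy above the reactant at its lowest located minimum at ωB97M-V/def2-TZVP//B3LYP-D3(BJ)/def2-SVP in the gas phase. The blind forecast of 30.0 kcal/mol for the barrier in electronic energy above the reactant at its lowest located minimum at ωB97M-V/def2-TZVP//B3LYP-D3(BJ)/def2-SVP in the gas phase was 9.5 kcal/mol too low.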